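`c1(C(=O)N2CCC[C@@H]2c2cc[c:4]([cH:8]c2C)[C:7](=[O:3])[N:5]2[CH2:9]C([CH2:2]2)[OH:1])c(O)cc(c(Cl)c1)[OH:6]`

The moving part is the bond C7-N5, which joins the carbonyl carbon of an aryl amide to the nitrogen of a four-membered ring with a hydroxyl group on its far carbon, in this molecule: `c1(C(=O)N2CCC[C@@H]2c2cc[c:4]([cH:8]c2C)[C:7](=[O:3])[N:5]2[CH2:9]C([CH2:2]2)[OH:1])c(O)cc(c(Cl)c1)[OH:6]`

The step is a rotation about the carbon-nitrogen bond of a tertiary amide. C7 is bonded to O3 and to the aryl carbon C4, and N5 carries the ring methylenes C2 and C9. OrbMol v2 (a neural network potential) provided both geometries and energies.

The forecaster set aside the far half of the molecule, with the pyrrolidine, the second amide and the chlorophenol, as a spectator. The turn swaps C2 and C9, and these looked almost equivalent, the hydroxyl at the far ring carbon lying on the local mirror plane; only the faint asymmetry of the aryl ring, with its methyl on the side of C8, told the two ends apart, and the forecaster took the aryl twist to absorb that and leave the ends level in energy. The barrier was traced to the loss of donation from the nitrogen into the carbonyl. Three things seemed to lower it against an ordinary amide: the aryl group competed for the carbonyl, the strained ring nitrogen already leaned toward a pyramid and paid less at the saddle, and the gas phase gave the ground state no polar stabilisation. The pinned-back ring was judged to press little on the aryl ring, leaving the ground state largely undisturbed. At the saddle the forecaster pictured a pyramidal nitrogen, with C7-N5 stretched toward a single bond.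

Counting starts at the starting form, in gas-phase electronic energy. The turn passes through a saddle point 13.3 kcal/mol above the start and has a barrier of 14.5 kcal/mol for the way back. The barrier is that of one initial conformer. The step ends 1.2 kcal/mol below its start. Only one of the two ways over the top was followed. C2 and C9 trade places: C2 is on the side of O3 before the turn, C9 after the turn. At the transition state both groups on N5 lean toward O3, one on each face of the carbonyl plane. The dihedral angle O3-C7-N5-C2 passes from about -15° through 51° at the transition state to about 145°, and the dihedral angle O3-C7-N5-C9 is about -155° before the turn, -52° at the saddle point and about 25° after the turn. C7-N5 is 1.35 Å before the turn, 1.44 Å at the saddle and 1.37 Å after the turn. The total of the bond angles around N5 is 351° before the turn, about 320° in the transition state and 341° after the turn. At the transition state C7-O3 reads 1.21 Å; it is 1.23 Å before the turn and 1.22 Å after the turn. A turn about C4-C7 comes with the motion: before the turn the tilt about C4-C7, counted from flat, is about 40°, at the transition state about 0°, after the turn about 35°. The distance H6···O3 is 6.3 Å at the transition state, against 1.9 Å before the turn and 5.6 Å after the turn, and the contact H6···O1 goes from 7.0 Å through 9.0 Å at the saddle to 2.1 Å.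

The potential aims to copy ωB97M-V with def2-TZVPD. The forecast can now be scored. For the barrier the guess stood at 13.0 kcal/mol, 0.3 kcal/mol too low. The guess of 0.1 kcal/mol for end minus start was 1.3 kcal/mol too high. For the axis at the saddle point the guess, 1.44 Å, equals what was computed.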